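`C[B:8](C)[C@@H:5]1[CH:6]=[CH:9][CH:4]=[C:1]1c1cccc(F)c1`

As drawn, a dimethylboryl group and a hydrogen sit on C5, the one saturated carbon of a five-membered carbon ring, and a meta-fluorophenyl group sits on C1, a ring neighbour of C5: `C[B:8](C)[C@@H:5]1[CH:6]=[CH:9][CH:4]=[C:1]1c1cccc(F)c1>>C[B:8](C)[C@H:6]1[CH:5]=[C:1](c2cccc(F)c2)[CH:4]=[CH:9]1`. As drawn, from left to right, this step is a [1,5]-sigmatropic shift of a boryl group around a cyclopentadiene ring.

Going round the ring of the reactant, the atoms are C5, C6, C9, C4 and C1, and C5 is bonded to both C1 and C6. The two double bonds of the ring are C6-C9 and C4-C1, linked through the single bond C9-C4. Each of C6, C9 and C4 bears one hydrogen. C1 bears no hydrogen, and the aryl group stands in that place, with its fluorine meta to the bond that joins it to C1. Boron, B8, has three neighbours: two methyl groups and C5. C5 is a stereocentre.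

B8 exchanges one ring carbon for another. The B8-C5 bond breaks and the new bond B8-C6 forms, so boron ends up on the neighbour of C5 that bears no aryl group. In the same step, C5-C1 rises to a double bond and C9-C4 rises to a double bond, while C6-C9 drops to a single bond and C4-C1 drops to a single bond. Neither methyl group and no bond of the aryl group appears among these changes.

In the product, `C[B:8](C)[C@@H:6]1[CH:9]=[CH:4][C:1](c2cccc(F)c2)=[CH:5]1`, C6 is the saturated ring carbon and the new stereocentre, bearing boron and a hydrogen, and the aryl-bearing C1 stands two ring bonds from it.

The geometries come from B3LYP-D3(BJ)/def2-SVP; the barriers, electronic energies in the gas phase, count from the reactant at its lowest located minimum. From B3LYP/def2-SVP to B3LYP-D3(BJ)/def2-SVP this step's barrier goes from 4.3 kcal/mol to 5.0 kcal/mol: by +0.7 kcal/mol. For that change the class's median is +0.1 kcal/mol over 46 steps computed alike; eight of ten lie between -0.9 kcal/mol and +0.8 kcal/mol; this step lies inside that span. The class's median move, +0.1 kcal/mol, is small: what counts on a next step of this class computed alike is the allowance: the barrier at B3LYP/def2-SVP with the median added came within 1.0 kcal/mol of the barrier at B3LYP-D3(BJ)/def2-SVP in eight of ten or more of these steps. For this step the sum is 4.4 kcal/mol and the barrier at B3LYP-D3(BJ)/def2-SVP 5.0 kcal/mol: 0.6 kcal/mol apart, within the allowance; with nothing added the two barriers lie 0.7 kcal/mol apart; this step is one of the 46 steps counted.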